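In `[H]/[N:3]=[CH:5]/[CH:8]=[CH:1]/O.C[CH3:4]>>C[CH2:4][CH:1](O)/[CH:8]=[CH:5]\[NH2:3]`, a hydroxyl group sits on C1 and a single hydrogen on N3, at the two ends of the four-atom chain N3, C5, C8, C1. Along that chain, N3 is double-bonded to C5, C5 is single-bonded to C8, and C8 is double-bonded to C1. C5 and C8 bear one hydrogen each and no other group, and C1 bears one hydrogen beside its hydroxyl group. The partner is ethane: its carbon C4 bears a methyl group and three hydrogens, among them H4. What changes in this step is this: a carbon-carbon bond forms, a hydrogen-nitrogen bond forms, a carbon-hydrogen bond breaks, a carbon-carbon single bond becomes a double bond, a carbon-carbon double bond becomes a single bond and a carbon-nitrogen double bond becomes a single bond; the class of this step holds steps that start from two molecules, taken from a public data set and computed anew, that share one pattern of such changes with it. The sorting looks at the changing bonds and at which of them share an atom, at nothing beyond in the molecules; the members hold up to 9 non-hydrogen atoms. Ethane is split across the two ends of the chain. C4-H4 breaks, C1-C4 forms at the carbon that bears the hydroxyl group, and N3-H4 forms at the nitrogen. Within the chain, N3-C5 drops to a single bond, C8-C5 rises to a double bond, and C1-C8 drops to a single bond. At the saddle point, C1, C4, H4, N3, C5 and C8 form a ring of six atoms. The product carries an ethyl group on C1, beside the hydroxyl group and one hydrogen, and an amino group on C5, whose nitrogen N3 now bears the former H4 beside its original hydrogen. Both barriers count from the separated molecules, at B3LYP-D3(BJ)/def2-SVP in the gas phase, with geometries and harmonic frequencies of that level; in this class two molecules meet at the saddle point. Vibrations keep half a quantum each even at absolute zero: the zero-point energy; its change on the way to the saddle point goes into the barrier. In electronic energy the barrier is 40.3 kcal/mol, with zero-point energy 39.2 kcal/mol: this step's correction comes to -1.1 kcal/mol. 48 of this class's steps give a median correction of -1.2 kcal/mol; their middle four fifths span -2.0 kcal/mol to -0.3 kcal/mol; the step told here lies inside that range. To estimate a further step of this class, take 1.2 kcal/mol off its electronic barrier and expect to be within 0.9 kcal/mol, as for at least four in five counted steps. What the median correction gives here, 39.1 kcal/mol, misses the computed 39.2 kcal/mol by 0.1 kcal/mol: inside the margin. On the same geometries the more reliable ωB97M-V/def2-TZVP gives this step an electronic barrier of 47.4 kcal/mol.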